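Start with what sits on the reacting atoms in this drawing: `O=[C:9]=[CH:6]Br.COCC[CH:4]=[O:8]>>COCC[C@@H:4]1[C@@H:6](Br)[C:9](=O)[O:8]1`. As drawn, from left to right, this step is a [2+2] cycloaddition of a ketene with a carbonyl compound to a beta-lactone.

Take the ketene first, `O=[C:9]=[CH:6]Br`. Its end carbon, C6, carries one bromine and one hydrogen and is double-bonded to C9. The central carbon, C9, has just two neighbours, C6 and an oxygen. That oxygen carries no label and keeps its double bond to C9 throughout.

Now the aldehyde, `COCC[CH:4]=[O:8]`. C4 carries one hydrogen, is double-bonded to O8, and has a methylene group as its third neighbour. A further methylene group stands next along the chain, and the chain ends in a methoxy group, with two methylene groups between C4 and the ether oxygen. As drawn, neither starting molecule has a ring or a formal charge.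

Four bonds change between these two molecules. C6-C4 forms, joining the end carbon of the ketene to the carbonyl carbon of the aldehyde. C9-O8 forms, joining the central carbon of the ketene to the aldehyde oxygen. C6-C9 drops to a single bond, and C4-O8 drops to a single bond.

The product has a four-membered ring. That ring runs from C4 to C6 to C9 to O8 and back to C4. C9 is now a carbonyl carbon inside the ring and O8 is the ring oxygen, C6 bears bromine and one hydrogen, and C4 bears the methoxy-ending chain and one hydrogen. Both C4 and C6 are drawn as stereocentres.

Barriers from the separated molecules, in electronic energy, in the gas phase, on geometries optimised at B3LYP-D3(BJ)/def2-SVP. 16.5 kcal/mol at B3LYP/def2-SVP, 10.8 kcal/mol at B3LYP-D3(BJ)/def2-SVP: this step's barrier moves by -5.7 kcal/mol between the two. The class's own record, 357 steps computed alike: a median move of -5.8 kcal/mol, eight of ten from -7.6 kcal/mol to -4.4 kcal/mol: this step lies inside that span. For a next step of this class computed alike: add the class's median to the barrier at B3LYP/def2-SVP and allow for 1.8 kcal/mol: so near the sum came to the barrier at B3LYP-D3(BJ)/def2-SVP in eight of ten or more of these steps. For this step the sum is 10.7 kcal/mol and the barrier at B3LYP-D3(BJ)/def2-SVP 10.8 kcal/mol: 0.1 kcal/mol apart, within the allowance.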